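`C1CC1[N+:7](=[CH2:6])[CH-:5]/[CH:10]=[CH:9]\[CH3:8]`

On the left of the drawing, N7 carries a cyclopropyl group, a methylene carbon C6 joined by a double bond, and the carbon C5, which bears a formal negative charge against the formal positive charge on N7. The step as drawn is `C1CC1[N+:7](=[CH2:6])[CH-:5]/[CH:10]=[CH:9]\[CH3:8]>>C1CC1[N:7]([CH3:6])/[CH:5]=[CH:10]\[CH:9]=[CH2:8]`. The step drawn here, read from left to right, is a [1,6] shift of hydrogen from a methyl group, cis to the dipole on the far carbon of the vinyl group, to the methylene end of a vinyl azomethine ylide, giving an N-methyl-1-aminodiene. The reactant is a neutral ylide: C5 is joined to C10, C10 is double-bonded to C9, and C9 carries the methyl carbon C8, which holds H8. The product is a neutral amine with no formal charges: its nitrogen bears a new methyl group at C6 and the diene chain C5, C10, C9, C8, which ends in a methylene at C8. New on the product side is H8-C6, and gone is H8-C8, as H8 passes from C8 to C6. C8-C9 and C10-C5 each rise to a double bond, while C9-C10 and N7-C6 each drop to a single bond. Each reaction energy is taken between the reactant and the product, each at its lowest located minimum; the comparison is of electronic energies in the gas phase; both levels are run on one set of geometries, from B3LYP-D3(BJ)/def2-SVP. This step's reaction energy reads -24.0 kcal/mol at B3LYP-D3(BJ)/def2-SVP and -28.1 kcal/mol at ωB97M-V/def2-TZVP; the shift is -4.1 kcal/mol. Among the 127 steps counted for this class, the shift has its median at -4.5 kcal/mol; -5.7 kcal/mol to -3.3 kcal/mol holds eight of ten; this step is among those counted and lies inside that span. For a further step in this class, take 4.5 kcal/mol off its reaction energy at B3LYP-D3(BJ)/def2-SVP to estimate the one at ωB97M-V/def2-TZVP, give or take 1.2 kcal/mol (how far that span reaches from its median); the margin tells how well the one level can stand in for the other in this class, not how accurate either is. Applied to this step, the rule turns -24.0 kcal/mol into -28.5 kcal/mol (less 4.5 kcal/mol), against -28.1 kcal/mol at ωB97M-V/def2-TZVP, 0.4 kcal/mol away, inside the margin; without the median shift the two values lie 4.1 kcal/mol apart.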